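In `CC(=O)[N-:6][N+:3](C)=[CH2:8].C[C:4]#[C:1]C=O>>CC(=O)[N:6]1[N:3](C)[CH2:8][C:4](C)=[C:1]1C=O`, an acetyl group sits on N6, which carries the formal negative charge, and a methyl group sits on N3, which carries the formal positive charge. N3 is joined by a double bond to C8, a methylene end with two hydrogens. At the two ends of the triple bond of the second molecule, C4 bears a methyl group and C1 bears an aldehyde group. As drawn, from left to right, this step is a 1,3-dipolar cycloaddition of an azomethine imine to an alkyne. The chain N6, N3, C8 of the first molecule meets the two carbons of the triple bond: C8-C4 forms, and N6-C1 forms. C8-N3 drops to a single bond, and C4-C1 drops to a double bond. The product is neutral and holds a new five-membered ring, in which the carbon bearing the aldehyde group is bonded to N6 and doubly bonded to the carbon bearing the methyl group, and C8 is a ring methylene between N3 and C4. On geometries from B3LYP-D3(BJ)/def2-SVP throughout: electronic energies in the gas phase, with barriers from the separated molecules. The barrier of this step: 11.9 kcal/mol at M06-2X/def2-TZVP; 11.8 kcal/mol at ωB97M-V/def2-TZVP; the move, -0.1 kcal/mol. That move has a median of -0.8 kcal/mol in its class (54 steps computed alike) and runs from -1.3 kcal/mol to -0.4 kcal/mol in eight of ten: this step lies over the upper end of that span. Take the barrier at M06-2X/def2-TZVP of a next step computed alike and add the median of its class; the barrier at ωB97M-V/def2-TZVP should lie within 0.5 kcal/mol of that: of the steps counted, eight of ten or more bear that out. If nothing is added, this step's barrier at M06-2X/def2-TZVP is 0.1 kcal/mol off the one at ωB97M-V/def2-TZVP; adding the median gives 11.1 kcal/mol and leaves 0.7 kcal/mol: outside the allowance; here the barrier at M06-2X/def2-TZVP taken as it is lies nearer than the sum. The 54 steps counted include this step.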